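At the reactant end of the path, before any bond has started to change, there are two partners and nothing has yet passed between them. One is the carbonyl oxide `CC[C:6](CC)=[O+:2][O-:5]`, the other is methanol `C[OH:3]`. The whole step, with its labels, is drawn as `CC[C:6](CC)=[O+:2][O-:5].C[OH:3]>>CC[C:6](CC)([O:2][OH:5])[O:3]C`. As drawn, from left to right, this step is a gas-phase addition of the O-H bond of a single water or alcohol molecule across a carbonyl oxide.

Start with what is attached to what. In the carbonyl oxide, the carbon C6 carries two ethyl groups and a double bond to O2. There is no hydrogen on C6, and the atoms next to it on the carbon side are the methylene carbons of those two ethyl groups. O2 carries a formal positive charge and is joined to O5, which carries a formal negative charge. O5 is the end of the chain and has no other neighbour. In methanol, O3 carries a methyl group and the hydrogen H3. That hydrogen is the one atom of the alcohol that moves.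

Now follow the atoms toward the product `CC[C:6](CC)([O:2][OH:5])[O:3]C`. Two bonds form and one breaks. C6-O3 forms, and this new bond ties the alcohol oxygen to the carbon of the carbonyl oxide. O3-H3 breaks, and H3 leaves the alcohol oxygen. O5-H3 forms, and the hydrogen ends up on the outer oxygen of the chain. C6-O2 drops to a single bond. O2 and O5 stay joined on both sides of the drawing, and both formal charges are gone from the product.

Count up what C6 holds at the end of the path: two ethyl groups, a methoxy group through O3, and a hydroperoxide group through O2. The carbon started with three neighbours and finishes with four, and both of the ethyl groups stay on it untouched. The methyl group on O3 also comes through unchanged, now as part of that methoxy group. The oxygen chain that started with charges at O2 and O5 finishes as a neutral group capped by H3.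

How far a bond has come means the share that it has made of its change in Wiberg bond order between the path's two ends; energies are electronic, at B3LYP-D3(BJ)/def2-SVP, in the gas phase, counted from the complex of the two partners. 6.8 kcal/mol is the barrier, -28.4 kcal/mol the reaction energy. At the saddle point C6-O3 measures 2.05 Å (bond order 0.31), O5-H3 measures 1.40 Å (bond order 0.32) and O3-H3 measures 1.10 Å (bond order 0.57). At the saddle point the three forming and breaking bonds have come 28% of their way on the mean; its class, 79 steps computed alike, has a median of 27%, with eight of ten from 20% to 32%: this step lies inside that span. Of these steps the half with a reaction energy of -31.0 kcal/mol or under has its saddle points at a median of 23%, the other half at 29%: in this class the bonds have come less far at the saddle points of the more downhill steps; this step is of the less downhill half. The 167 classes computed alike, cut in three by their median reaction energies: in the most downhill third (-107.9 kcal/mol to -35.0 kcal/mol) the classes' saddle points lie at a median of 26%, in the middle third at 39%, in the third at the uphill end (-7.8 kcal/mol to +38.4 kcal/mol) at 51%; this step's class, at -31.0 kcal/mol, is of the middle third; for related steps textbooks know this direction, the more downhill the earlier the saddle point, as the Hammond postulate. Within 7 points of the median of this step's class: there lie eight of ten or more of its steps, and so much a next step of the class has to allow for; less far the more downhill that next step is.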